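Groups round the reacting atoms first, read off `C[C@H](C[Si](C)(C)C)[CH:4]=[O+:5][BH3-:9]>>C[C@H](C[Si](C)(C)C)[CH2:4][O:5][BH2:9]`. C4 is a formyl carbon: it carries one hydrogen and a double bond to O5, and its carbon neighbour is a stereocentre. That stereocentre bears a methyl group, a hydrogen and a methylene that leads on to a trimethylsilyl group. O5 carries the formal positive charge. Its other neighbour is B9, which carries the formal negative charge and three hydrogens, one of them named H9. The two formal charges sit on adjacent atoms. The reactant is one species: an aldehyde whose oxygen is bound to a borane unit, with no second molecule involved. What happens is a hydrogen move inside it: H9 passes from boron to the formyl carbon, H9-C4 forms and B9-H9 breaks in the same step. C4-O5 drops to a single bond. In the product, C4 is a methylene carbon holding the former H9, O5 is a neutral oxygen linking C4 and B9, and B9 is a neutral boron with two hydrogens.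

37 reactions that we have computed ourselves make up a card (the numbers of one class's reactions, counted together) of this reaction's class: each is, as drawn, a hydride shift from boron to carbon in the Lewis adduct of a borane and a carbonyl compound; these reactions all start from the adduct of an aldehyde whose formyl group stands on a saturated carbon, and borane or dimethylborane, and have their barrier counted from that adduct, not from the free reactants. Measured from the minimum at the reactant end of the path, every barrier here is an electronic energy at ωB97M-V/def2-TZVP//B3LYP-D3(BJ)/def2-SVP in the gas phase. 13.3 kcal/mol is the card's median barrier, and 11.0 kcal/mol to 14.1 kcal/mol holds eight of ten of its barriers. For a member left out, the estimate by the others' median lies 0.9 kcal/mol from its calculated barrier on the mean; it comes within two kcal/mol for 86% of the members. The estimate for this reaction is 13.3 kcal/mol: the median of the members beside it. This reaction's own calculation finds a barrier of 13.3 kcal/mol. Of the card's barriers eight in ten fill a range, and this one lies inside it. Estimate and calculation agree to the tenth, where the card's mean error is 0.9 kcal/mol. At the saddle point, H9-C4 spans 1.94 Å to 2.12 Å over the card's middle eight tenths, is estimated at 2.07 Å and calculated at 2.12 Å; B9-H9 spans 1.24 Å to 1.26 Å over the card's middle eight tenths, is estimated at 1.24 Å and calculated at 1.24 Å.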